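`NC(=O)[CH2:1]/[CH:7]=[CH:10]\[CH:5]=[CH:6]/[CH:9]=[CH2:2]>>NC(=O)/[CH:1]=[CH:7]/[CH:10]=[CH:5]\[CH:6]=[CH:9]/[CH3:2]`

`CCOC(=O)[CH2:1]/[CH:7]=[CH:10]\[CH:5]=[CH:6]/[CH:9]=[CH2:2]>>CCOC(=O)/[CH:1]=[CH:7]/[CH:10]=[CH:5]\[CH:6]=[CH:9]/[CH3:2]`

Taken from left to right as drawn, the one reaction is a [1,7]-sigmatropic hydrogen shift and so is the other.

The carbamoyl member and the ethoxycarbonyl member share one open chain of seven carbons, read from C1 through C7, C10, C5, C6 and C9 to C2. On the left-hand side of each reaction, C1 is a saturated carbon carrying H1, C2 is the methylene end of the chain, and the chain holds three carbon-carbon double bonds. On the right-hand side, C2 is a methyl end carrying the former H1, and the chain again holds three double bonds, now between other atoms. For both members, H1-C2 forms and H1-C1 breaks. C1-C7, C10-C5 and C6-C9 rise to double bonds, while C7-C10, C5-C6 and C9-C2 drop to single bonds.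

The one group that differs stands on C1: a carbamoyl group in the carbamoyl member, an ethoxycarbonyl group in the ethoxycarbonyl member. On both sides its carbonyl carbon is bonded directly to C1, an atom whose bonds change. On the left-hand side that atom also holds H1, and on the right-hand side it is one end of the double bond C1-C7. The carbonyl carbon bears the amide nitrogen in the carbamoyl member and the ethoxy oxygen in the ethoxycarbonyl member.

The four reaction energies are computed at B3LYP-D3(BJ)/def2-SVP for the gas phase; both reaction energies are defined alike: the difference between the reactant and the product, each at its lowest located minimum, with the left-hand side subtracted; reactants and products keep the structures optimised at B3LYP-D3(BJ)/def2-SVP, where their harmonic frequencies are computed as well; lower means more negative or less positive, and a lower member is named only where the two differ by more than 1.0 kcal/mol; the conditions behind a free energy are an ideal gas at 1 atm for each molecule, and 298.15 K.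

The carbamoyl member's reaction energy in electronic energy amounts to -5.1 kcal/mol, the ethoxycarbonyl member's to -6.7 kcal/mol; the difference comes to 1.6 kcal/mol, and the lower value belongs to the ethoxycarbonyl member.

For the reaction energy in free energy the calculation returns -5.3 kcal/mol for the carbamoyl member and -6.7 kcal/mol for the ethoxycarbonyl member; the two differ by 1.4 kcal/mol, with the ethoxycarbonyl member the lower.

Subtracting the carbamoyl member's reaction energy from the ethoxycarbonyl member's gives the energy of a formal exchange: the ethoxycarbonyl member's reaction forwards, the carbamoyl member's backwards.

From electronic energy to free energy, -0.2 kcal/mol is the shift of the carbamoyl member's reaction energy and 0.0 kcal/mol that of the ethoxycarbonyl member's; that takes the difference from -1.6 kcal/mol to -1.4 kcal/mol: a change of 0.2 kcal/mol.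

For this class the count runs over 140 pairs, which draw on 63 reactions: signs aside, the median is 0.3 kcal/mol for a reaction energy's shift and 0.5 kcal/mol for a difference's change, and 0.8 kcal/mol bounds the change in eight pairs out of ten; of 90 pairs with a lower member in electronic energy, that member is still the lower in free energy in 80, the other one in none, and the call is too close in 10; this pair is part of that count.

For one more pair from the class, the difference in electronic energy is kept as the estimate in free energy, with 0.8 kcal/mol either way covering eight cases out of ten; of the 90 ranked pairs the ranking survives in 80; for a single reaction energy the median shift, 0.3 kcal/mol, is not above the 0.5 kcal/mol by which a difference changes; agreement between the two settings is counted; the accuracy of the harmonic treatment is a separate matter.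

For this pair the rule is off by 0.2 kcal/mol, a miss within the 0.8 kcal/mol that covers eight pairs in ten; in electronic energy as in free energy, the lower reaction energy belongs to the ethoxycarbonyl member.

How often such an estimate holds was counted on some computed cases of the class; for further cases it may hold less often.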